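How do I think through this step from the drawing alone: `Cc1cc(=O)c(O)c([C@@H](c2ccc([N+](=O)[O-])cc2)[OH:9])o1.CN(C)c1cc[n+:3]([C:7](C)=O)cc1.CC(=O)[O-:6]>>Cc1cc(=O)c(O)c([C@@H](c2ccc([N+](=O)[O-])cc2)[O:9][C:7](C)=O)o1.CC(=O)[OH:6].CN(C)c1cc[n:3]cc1`?

Begin with what sits on the named atoms. O9 belongs to a hydroxyl group, with H9 as its hydrogen. The carbon carrying O9 is a stereocentre. It also bears a phenyl ring with a nitro group opposite the point of attachment, and a six-membered ring that contains a ring oxygen, a carbonyl group and a second hydroxyl group. C7 is the carbonyl carbon of the acetyl group: it bears a methyl group and a doubly bonded oxygen, and it is joined to N3. N3 is the ring nitrogen of the acetyl dimethylaminopyridinium. It carries the formal positive charge and stands opposite the dimethylamino group on its six-membered ring. O6 is an oxygen of the acetate, with the formal negative charge.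

Now compare the two sides. In the products O9 is bonded to C7, the former H9 sits on O6, and N3 carries no acetyl group. O9-C7 forms, H9-O6 forms, C7-N3 breaks and O9-H9 breaks. The step is an acyl transfer from an acyl pyridinium ion to an alcohol, with a carboxylate taking the proton.

That leaves open questions. At the saddle point, how near are O9 and C7? Where does H9 stand between O9 and O6? What remains of C7-N3?

Take the outer pictures as reference. For the bonds that break, the reactant picture has C7-N3 at 1.47 Å at the reactant end and O9-H9 measuring 1.00 Å at the path's start. For the bonds that form, the product picture has O9-C7 of length 1.38 Å at the product end and H9-O6 measuring 0.98 Å at the path's end. Now the saddle point, which shows lengths of 2.11 Å for O9-C7 and 1.10 Å for H9-O6 and 1.51 Å for C7-N3 and 1.35 Å for O9-H9 in the transition state.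

Lengths leave one question open: how much bond is present in each case? A word on that scale: GFN2-xTB yielded the Wiberg bond orders. Around C7, the transition state has a bond order of 0.23 for O9-C7 at the saddle point and a bond order of 0.85 for C7-N3. Around H9, it has a bond order of 0.58 for H9-O6 and a bond order of 0.25 for O9-H9.

Last comes the question of energy: what is the barrier, and where does the step finish? Both geometries and energies were obtained with a neural network potential named OrbMol v2. The potential approximates ωB97M-V with def2-TZVPD. Each electronic energy includes a correction from a small network trained on similar steps at the potential's target DFT level. For the energies, counting starts at the minimum at the start of the path, with gas-phase electronic energy; at the start of the path the molecules form a single complex. This step has a barrier of 5.9 kcal/mol. It closes with a -11.0 kcal/mol reaction energy from the first minimum to the last, the products staying together as one complex. One arrangement and conformer of the partners was followed, and a lower one is not ruled out. Zero-point energy is missing from the electronic energies, while a hydrogen moves in this step. The path ends with the pyridine off the carbon, and a shallow adduct in between cannot be ruled out at the reference level.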